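Start with what sits on the atoms that change in `Brc1ccc([N+:8]([CH-:3][CH:1]=[CH2:6])=[CH2:9])cc1>>Brc1ccc([N:8]2[CH:3]=[CH:1][CH2:6][CH2:9]2)cc1`. On the left, N8 carries a formal plus charge and three groups: a para-bromophenyl ring, the methylene end C9 joined by a double bond, and C3 joined by a single bond. C3 carries the formal minus charge, one hydrogen and the link to C1. C1 has one hydrogen and a double bond to C6. C6 is a bare methylene end with two hydrogens, and C9 has two hydrogens as well. That makes a chain of five atoms, C6, C1, C3, N8 and C9, and the aryl ring on N8 is the one group on this chain other than hydrogen. The bromine stands across that aryl ring from the nitrogen, and the aryl ring is drawn the same on both sides of the arrow.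

As drawn, from left to right, this step is a 1,5-electrocyclisation of a C-vinyl azomethine ylide.

The two ends of the chain are C6 and C9, both methylene carbons, and these are the atoms that join. C9-C6 forms, and it is the one new bond of the step. The drawing asks for three further changes along the chain. C3-C1 rises to a double bond. N8-C9 drops to a single bond. C1-C6 drops to a single bond. These three bonds stay between the same atoms and change their order, so the list of changes holds one bond that forms and none that breaks.

The right side of the arrow is `Brc1ccc([N:8]2[CH:3]=[CH:1][CH2:6][CH2:9]2)cc1`, a neutral molecule with a five-membered ring of one nitrogen and four carbons. Going round that ring, N8 is joined to C3, C3 to C1 by the double bond, C1 to C6, C6 to C9, and C9 back to N8. The formal plus charge on N8 and the formal minus charge on C3 are gone. N8 now has three single bonds, one of them to the aryl ring. C3 and C1 each keep their one hydrogen, and C6 and C9 are two neighbouring methylene groups in the ring.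

Counted from the minimum at the reactant end of the path, the energies are electronic, at B3LYP-D3(BJ)/def2-SVP in the gas phase; how far a bond has come is measured by the share made of its change in Wiberg bond order from end to end of the path. 8.7 kcal/mol up to the saddle point, -43.4 kcal/mol from end to end of the path. The saddle point has C9-C6 at 2.49 Å (bond order 0.44). There the forming bond has come 31% of its way; in its class, 95 steps computed alike, the median is 31% and eight of ten lie between 30% and 33%: this step lies at that median. Up to a reaction energy of -40.9 kcal/mol, their median, these steps make up the more downhill half, with saddle points at a median of 31%; the other half at 32%: within a point of each other: in this class the two halves do not part; this step is of the more downhill half. Beside two other classes computed alike, from the most downhill on, each with its median reaction energy and the median of how far the bonds have come at its saddle points: this step's own class, 95 steps: -40.9 kcal/mol, 31%; 39 steps of the kind a 1,4-shift of a hydrogen from the syn alkyl group of a carbonyl oxide to its end oxygen: -17.0 kcal/mol, 43%; 160 steps of the kind a loss of dihydrogen from a five-membered ring (a 1,4-elimination across the ring): +9.0 kcal/mol, 46%. A next step of this step's class has 2 points to allow for around the class's median: eight of ten or more of its steps keep within that.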